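What can a drawing be trusted to show, and where does it stop? `C/C=[C:2](\[O:5][CH:9]=[CH2:16])[NH2:10]` is the starting structure of the first reaction, and `C[C:13](=[O:6])[O:4][C:7](=[O:1])[C:15](N)=O` is the starting structure of the second reaction. Each is a single open-chain molecule, with no ring and no formal charge anywhere, and each has to be read atom by atom before anything is believed about it.

Start with the structure carrying C2. A methyl group stands on a carbon with one hydrogen, and that carbon is double-bonded to C2. C2 has two other neighbours, both of them heteroatoms: N10, the nitrogen of an amino group, and O5. O5 links C2 to C9, and C9 is double-bonded to C16, a terminal methylene carbon, which makes C9 and C16 a vinyl group. O5 is bonded to an alkene carbon on both sides, and the molecule is an enol ether with an amino group on the same alkene carbon as the ether oxygen. H10 is one of the two hydrogens on N10. A count takes nothing on trust: three hydrogens on the methyl group, one on its neighbour, two on N10, one on C9, two on C16, which comes to nine bonds to hydrogen.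

Where does it end? The first reaction gives `CC=[C:2]=[NH:10]` and `[CH3:16][CH:9]=[O:5]`, two molecules from one. In the nitrogen-bearing product the methyl group and its neighbouring carbon are still in place, C2 carries two double bonds, one to that carbon and one to N10, and N10 keeps a single hydrogen: a ketenimine. In the oxygen-bearing product C9 has kept its hydrogen and O5 has become a carbonyl oxygen, while C16 is now a methyl carbon whose third hydrogen is H10: an aldehyde.

Going through the bonds one at a time leaves nothing to faith. C16-H10 forms, and it is the one new bond. N10-H10 breaks. C2-O5 breaks, and that cut is what parts the molecule into two fragments. C2-N10 rises to a double bond, C9-O5 rises to a double bond, and C16-C9 drops to a single bond. H10 passes from N10 to C16, and at the transition state H10, N10, C2, O5, C9 and C16 form a ring of six. Of the nine bonds to hydrogen, N10-H10 is lost and C16-H10 is new, which leaves nine again at the end of the reaction, five in the ketenimine and four in the aldehyde.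

The structure carrying C7 reads differently. One end is an acetyl unit: a methyl group on C13, with O6 double-bonded to C13. O4 joins C13 to C7, and C7 bears O1 as a double-bonded oxygen, which gives two acyl carbons sharing one oxygen, an anhydride. C7 is bonded as well to C15, a further carbonyl carbon, and the chain ends there in a primary amide: C15 carries an unlabelled carbonyl oxygen and an amino group. Two carbonyl carbons, C7 and C15, stand directly bonded to each other. The hydrogens sit in two places: three on the methyl group and two on the amino nitrogen, five bonds to hydrogen, and none of them on a labelled atom.

What comes out? The second reaction gives `[O+:1]#[C-:7]` and `C[C:13]([O:6][C:15](N)=O)=[O:4]`. The small product is carbon monoxide, C7 and O1 alone, drawn with a formal negative charge on C7 and a formal positive charge on O1. The other product is again an anhydride, and it pays to check which atoms make it up. C13 still bears the methyl group, yet its double-bonded oxygen is now O4, and O6 is the bridge, running from C13 to C15. C15 has kept its amino group and its unlabelled carbonyl oxygen. The two oxygens on C13 have traded roles, and C7 stands no longer between O4 and C15.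

The list of bonds comes out just as plainly. C15-O6 forms, the one new bond. C7-C15 breaks and C7-O4 breaks, and those two cuts free C7 and O1 as a molecule of their own. C13-O6 drops to a single bond, C13-O4 rises to a double bond, and C7-O1 rises to a triple bond. At the transition state O6, C13, O4, C7 and C15 form a ring of five, and O1 stands outside that ring, attached to C7. All five bonds to hydrogen pass into the anhydride product untouched.

Now the two drawings against each other, and the counts first. Each reaction has one molecule on the left of the arrow and two on the right. In each, one bond forms, two bonds break and three bonds change their order. Each reactant has an oxygen bridging two carbons, and each reaction breaks one of the two bonds of that bridge. Each reactant has an amino group too.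

The differences are plain as well, and there are several. The amino group takes part in one reaction, where it gives up a hydrogen and ends double-bonded to its carbon; in the other it is carried along unchanged. The ring at the transition state has six atoms in one reaction and five in the other, with every reacting atom inside it in the former and one oxygen outside it in the latter. The enol ether has seven heavy atoms, the starting anhydride nine. The enol ether has no carbonyl group at the start, and the starting anhydride has three. In one reaction a hydrogen changes place; in the other the atoms that change their bonding are labelled carbons and oxygens alone.

Laid side by side, one or more of the bonds that form or break in the first reaction end at a hydrogen atom, in the second reaction none does; both start from one molecule and end as more than one; the two are paired because their electronic barriers lie within 5.0 kcal/mol, their heavy atoms within three, they share no molecule and are not of one class.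

All barriers here stand at ωB97M-V/def2-TZVP on geometries from B3LYP-D3(BJ)/def2-SVP in the gas phase; each barrier is counted from the minimum at the reactant end of the path. Temperature 298.15 K; zero-point and thermal terms from a frequency calculation at B3LYP-D3(BJ)/def2-SVP.

From electronic energy to free energy, the first reaction's barrier in kcal/mol reads 48.4 (electronic energy), 43.7 (zero-point energy added), 43.5 (enthalpy), 44.2 (free energy, harmonic, 1 atm), 43.9 (free energy, low modes after Grimme, 1 M).

For the second reaction, in kcal/mol: 48.7 in electronic energy, 46.4 with zero-point energy, 46.5 as an enthalpy, 46.4 as a free energy (harmonic, 1 atm), 46.3 as a free energy (low modes after Grimme, 1 M).

A move of the standard state from 1 atm to 1 M changes neither free-energy barrier: one species goes in and one saddle point comes out in each reaction. Apart from the standard state, the last step moves the first reaction's barrier by -0.3 and the second's by -0.1 kcal/mol: the low modes' treatment after Grimme.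

The two barriers, within 1.0 kcal/mol of each other in electronic energy, lie 2.4 kcal/mol apart in free energy (low modes after Grimme, 1 M), the second reaction's the higher. Step by step, the first reaction's barrier less the second's changes by -2.4 with zero-point energy, by -0.3 on the way to enthalpy, by +0.8 on the way to free energy and by -0.2 kcal/mol in the last step: together -2.1 kcal/mol, from -0.3 kcal/mol in electronic energy to -2.4 kcal/mol in free energy (low modes after Grimme, 1 M); a plus raises the first reaction's barrier against the second's. No other step moves the gap as far as zero-point energy does; in 81 of every 100 pairs of this kind (a hydrogen at the changing bonds in one reaction alone; both from one molecule to more than one) drawn as this one is, computed alike, in which one step leads at all, the same step leads; zero-point energy and the step to free energy pull against each other. With zero-point energy the first reaction's barrier changes by -4.7 and the second reaction's by -2.3 kcal/mol: the lower step, by 2.4 kcal/mol, is the first reaction's.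

N10-H10 is the bond from the amino nitrogen on C2 to the hydrogen that passes to C16. The first reaction has nine modes above 2,500 cm-1 in the reactant and eight at the saddle point; the second has five and five; in both the first count equals the number of bonds to hydrogen atoms; N10-H10, the one bond to hydrogen that breaks in the first reaction, stands beside one such mode that is missing at its saddle point; the second reaction has no bond to hydrogen that breaks and keeps every such mode.

Split into the stretches of the bonds to hydrogen counted off both drawings and everything else, the modes above 2,500 cm-1 move the first reaction's barrier by -5.8 and the second's by -0.1 kcal/mol: the first reaction's part is the lower by 5.7 kcal/mol; all other modes together move the first's by +1.1 and the second's by -2.2 kcal/mol.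

The hydrogen that passes from nitrogen to carbon stands in one reaction of our pair, and the zero-point step is the lower where a hydrogen is among the atoms whose bonds form or break, as in 82 of 100 pairs of this kind; here every pair of the kind is counted, whichever step leads, and only the two zero-point steps are compared.

Stretches of bonds to hydrogen make up the modes above 2,500 cm-1; the first reaction's saddle point has one such stretch fewer than the reactant, that of the bond to hydrogen that breaks, and that stretch's zero-point energy comes off the barrier; the modes above 2,500 cm-1 put 5.7 kcal/mol between the two zero-point steps, and all other modes together take back 3.3 kcal/mol of it.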